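I start with what is drawn. The dipole is `[O-:7][N+:9]#[C:6]c1ccccc1F`. Its carbon C6 carries a phenyl ring with a fluorine in the ortho position. C6 is tied to N9, which bears the formal positive charge, and N9 is tied to O7, which bears the negative one. The alkene is `[CH2:4]=[C:1](C)F`. C1 holds a methyl group and a fluorine. C4 is a plain methylene end.

Now the bonds. C6-C4 forms. O7-C1 forms. That puts C6, N9, O7, C1 and C4 into one ring, and the product is `C[C@]1(F)CC(c2ccccc2F)=NO1`. The methyl group and the fluorine end up on the ring carbon next to oxygen.

How high is the climb? The forecaster reasoned that the linear dipole must bend and that this cost should keep the barrier in a middling range. It thought that the ortho-fluorophenyl group would give no great help toward a fluorinated alkene. It expected the two groups on C1 to get in the way of the new bond to oxygen, so the barrier should sit a little above that of a plain terminal alkene.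

How much energy comes back? The forecaster argued that two pi bonds would be traded for two sigma bonds. It thought that the geminal fluorine should strengthen the new carbon-oxygen bond. It expected a strongly negative reaction energy.

Now I need a convention. From here on, energies are given in electronic energy at ωB97M-V/def2-TZVP//B3LYP-D3(BJ)/def2-SVP in the gas phase, unless something else is named, and a barrier is counted from the separated molecules. For the saddle point I get a 15.0 kcal/mol barrier in electronic energy above the separated molecules at ωB97M-V/def2-TZVP//B3LYP-D3(BJ)/def2-SVP in the gas phase. On the height of the climb, the blind forecast of 12.5 kcal/mol for the barrier in electronic energy above the separated molecules at ωB97M-V/def2-TZVP//B3LYP-D3(BJ)/def2-SVP in the gas phase came out 2.5 kcal/mol too low. The ring closure ends with a reaction energy in electronic energy between the separate, relaxed molecules of the two sides at ωB97M-V/def2-TZVP//B3LYP-D3(BJ)/def2-SVP in the gas phase that comes to -58.3 kcal/mol. The blind forecast of -45.0 kcal/mol for the reaction energy in electronic energy between the separate, relaxed molecules of the two sides at ωB97M-V/def2-TZVP//B3LYP-D3(BJ)/def2-SVP in the gas phase came out 13.3 kcal/mol too high.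

From where else can I count? The same saddle point also stands for a 19.9 kcal/mol barrier in electronic energy above the complex of the two partners at ωB97M-V/def2-TZVP//B3LYP-D3(BJ)/def2-SVP in the gas phase. At the level of the geometry itself, counted from the complex of the two partners the barrier in electronic energy at B3LYP-D3(BJ)/def2-SVP in the gas phase is 7.6 kcal/mol higher than counted from the separated molecules. The depth of the complex is no sharp number here: in a double-zeta basis close partners borrow each other's basis functions, and that lowers both the complex and the transition state by a few kcal/mol against the separated molecules.

Next I keep the geometries and change the level. In short, keeping the structures of the saddle point and of the minima on both sides as B3LYP-D3(BJ)/def2-SVP gave them, the barrier in electronic energy above the separated molecules in the gas phase is 10.2 kcal/mol at B3LYP-D3(BJ)/def2-SVP, 13.5 kcal/mol at M06-2X/6-31G(d), 10.6 kcal/mol at PBE0-D3(BJ)/def2-SVP, 16.9 kcal/mol at ωB97X-D/def2-TZVP and 15.0 kcal/mol at ωB97M-V/def2-TZVP. Against the geometry's own level I take the shifts one by one. First, going from B3LYP-D3(BJ)/def2-SVP to PBE0-D3(BJ)/def2-SVP//B3LYP-D3(BJ)/def2-SVP, in electronic energy in the gas phase, moves the barrier, counted from the separated molecules, by 0.4 kcal/mol, which counts as about the same. Then, going from B3LYP-D3(BJ)/def2-SVP to M06-2X/6-31G(d)//B3LYP-D3(BJ)/def2-SVP, in electronic energy in the gas phase, raises the barrier, counted from the separated molecules, by 3.3 kcal/mol. Finally, going from B3LYP-D3(BJ)/def2-SVP to ωB97X-D/def2-TZVP//B3LYP-D3(BJ)/def2-SVP, in electronic energy in the gas phase, raises the barrier, counted from the separated molecules, by 6.7 kcal/mol.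

The medium is what remains. For the nonpolar choice, going from the gas phase to the SMD (solvation model based on density) continuum model of toluene at B3LYP-D3(BJ)/def2-SVP, in electronic energy, moves the barrier, counted from the separated molecules, by 0.8 kcal/mol, which counts as about the same. For the polar choice, going from the gas phase to the SMD (solvation model based on density) continuum model of acetonitrile at B3LYP-D3(BJ)/def2-SVP, in electronic energy, moves the barrier, counted from the separated molecules, by 0.3 kcal/mol, which counts as about the same.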